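Let us put the step on the board as drawn: `O=[N+]([O-])c1cccc(/[CH:6]=[CH:9]/[O:1][CH2:8][C:7]#[CH:2])c1>>O=[N+]([O-])c1cccc([C@H:6]([CH:2]=[C:7]=[CH2:8])[CH:9]=[O:1])c1`. We start with what sits on the reacting atoms. C6 carries a meta-nitrophenyl ring and is joined by a double bond to C9. C9 bears one hydrogen and the ether oxygen O1. O1 leads to the methylene carbon C8, C8 is tied to the alkyne carbon C7, and C2 is the terminal alkyne carbon with its one hydrogen.

As drawn, from left to right, this step is a propargyl Claisen-type [3,3]-sigmatropic rearrangement to an allene.

On the drawing, C6-C2 forms and O1-C8 breaks. C9-O1 rises to a double bond, C8-C7 rises to a double bond, and C6-C9 drops to a single bond. The triple bond C7-C2 ends as a double bond of the allene. At the transition state the reacting atoms form a ring of six atoms.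

How high should that climb be? The forecaster thought the meta nitro group would draw a little electron density from C6 by induction and so raise the barrier slightly. The forecaster reasoned that the linear alkyne would have to bend toward C6, and that this bending should add to the climb. The forecaster reasoned that the new carbonyl should be strongly favourable. It expected the allene to be a high-energy group, and it expected the lost conjugation of the double bond with the ring to temper the gain.

Now we need common ground for our energies. Unless something else is named, an energy here is an electronic energy at ωB97M-V/def2-TZVP on geometries from B3LYP-D3(BJ)/def2-SVP in the gas phase, and a barrier is counted from the reactant at its lowest located minimum. For the climb to the saddle point, the calculation arrives at a barrier in electronic energy above the reactant at its lowest located minimum at ωB97M-V/def2-TZVP//B3LYP-D3(BJ)/def2-SVP in the gas phase that comes to 31.5 kcal/mol. The blind forecast of 31.0 kcal/mol for the barrier in electronic energy above the reactant at its lowest located minimum at ωB97M-V/def2-TZVP//B3LYP-D3(BJ)/def2-SVP in the gas phase was 0.5 kcal/mol too low, which counts as a hit.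

We go on through the kinds of energy. Zero-point energy is the next term on the board, and with it we have a barrier in electronic energy with zero-point energy above the reactant at its lowest located minimum at ωB97M-V/def2-TZVP//B3LYP-D3(BJ)/def2-SVP in the gas phase that comes to 29.4 kcal/mol. Enthalpy brings us to a barrier in enthalpy above the reactant at its lowest located minimum at ωB97M-V/def2-TZVP//B3LYP-D3(BJ)/def2-SVP in the gas phase that comes to 29.1 kcal/mol.

The free energy of activation is the difference in free energy between the transition state and the reactant, the quantity that enters the rate of the step. We write down a barrier in free energy (harmonic, 1 atm) above the reactant at its lowest located minimum at ωB97M-V/def2-TZVP//B3LYP-D3(BJ)/def2-SVP in the gas phase that comes to 30.4 kcal/mol. The low modes come next, and here we find a barrier in free energy (low modes after Grimme, 1 atm) above the reactant at its lowest located minimum at ωB97M-V/def2-TZVP//B3LYP-D3(BJ)/def2-SVP in the gas phase that comes to 30.0 kcal/mol. The standard state gives us a barrier in free energy (low modes after Grimme, 1 M) above the reactant at its lowest located minimum at ωB97M-V/def2-TZVP//B3LYP-D3(BJ)/def2-SVP in the gas phase that comes to 30.0 kcal/mol.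

Where does the step lead? The path closes with a reaction energy of -19.8 kcal/mol in electronic energy between the minima at the two ends of the path at ωB97M-V/def2-TZVP//B3LYP-D3(BJ)/def2-SVP in the gas phase. We also have a reaction energy of -19.3 kcal/mol in electronic energy between the minima at the two ends of the path at B3LYP-D3(BJ)/def2-SVP in the gas phase. The calculation adds a reaction energy of -19.3 kcal/mol in electronic energy between the separate, relaxed molecules of the two sides at ωB97M-V/def2-TZVP//B3LYP-D3(BJ)/def2-SVP in the gas phase. The blind forecast of -10.0 kcal/mol for the reaction energy in electronic energy between the separate, relaxed molecules of the two sides at ωB97M-V/def2-TZVP//B3LYP-D3(BJ)/def2-SVP in the gas phase was 9.3 kcal/mol too high.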